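Question: for the ring closure of `C[C:3](N/[N:6]=[CH:1]\N)=[O:9]` to `C[C:3]12N[N:6]1[CH:1](N)[O:9]2`, describe how the bonds change along the reaction path, locate the transition state, and give the barrier.

Two bonds have to be made. C3-N6 forms, and C1-O9 forms. No bond of the skeleton is broken outright. C3-O9, drawn double in the reactant, drops to a single bond, and C1-N6, also drawn double in the reactant, drops to a single bond. The whole change is `C[C:3](N/[N:6]=[CH:1]\N)=[O:9]>>C[C:3]12N[N:6]1[CH:1](N)[O:9]2`.

The drawn structures tell what this does to the skeleton. In the reactant C3 is the carbonyl carbon; it bears a methyl group, the oxygen O9 and an amide nitrogen, and that nitrogen is bonded to N6. N6 in turn is doubly bonded to C1, which carries an amino group and one hydrogen. The new link between C3 and N6 therefore closes a ring of three atoms, made of C3, the amide nitrogen and N6. The new link between C1 and O9 closes a ring of four atoms, made of C3, N6, C1 and O9. These four are the reacting atoms, and at the transition state they form a ring of four atoms. The product is a bicycle in which the two small rings share one edge.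

Three questions are open. Do the two new bonds change side by side, or one and then the other? Where on the path does the transition state lie? How high is the barrier?

Some conventions are needed for the walk along the path. On bonding, the bond orders are of Wiberg's kind, in the IAO basis and the charges are IAO charges. On energies, unless something else is named, an energy here is an electronic energy at B3LYP-D3(BJ)/def2-SVP in the gas phase, and a barrier is counted from the minimum at the reactant end of the path.

Look at the two closing distances near the reactant end of the path, and at what the molecule has already paid there. The calculation gives a point where, 23% into the stretch of the path in which the bonds change, the electronic energy at B3LYP-D3(BJ)/def2-SVP in the gas phase stands at 54.2 kcal/mol above the minimum at the reactant end of the path; C3-N6 is 1.77 Å long (bond order 0.32), C1-O9 is 2.51 Å long (0.04).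

The thing to watch next is the contact between the carbonyl oxygen and the amidine carbon, and where the top of the profile stands. According to the calculation, the transition state comes at 61% of the stretch of the path in which the bonds change. At that top the calculation gives a barrier of 69.7 kcal/mol in electronic energy above the minimum at the reactant end of the path at B3LYP-D3(BJ)/def2-SVP in the gas phase. With the energy taken again on the same geometries, it gives a barrier of 62.2 kcal/mol in electronic energy above the minimum at the reactant end of the path at ωB97M-V/def2-TZVP//B3LYP-D3(BJ)/def2-SVP in the gas phase.

Beyond the top, the same two distances are inspected once again, close to the product end of the stretch. There, 96% into the stretch of the path in which the bonds change, the electronic energy at B3LYP-D3(BJ)/def2-SVP in the gas phase stands at 61.0 kcal/mol above the minimum at the reactant end of the path; C3-N6 is 1.44 Å long (bond order 0.91), C1-O9 is 1.64 Å long (0.72).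

That leaves the question of sequence, and the calculation finds that along the path C3-N6 changes before C1-O9.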